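Reactant end of the path, every bond still as drawn on the left: `COC(OC)[C:3]1=[CH:2][CH2:5][O:8][S@@:4](=O)[CH2:7]1>>COC(OC)[C:3]([CH:2]=[CH2:5])=[CH2:7].O=[S:4]=[O:8]`. The step drawn here, read from left to right, is a retro-hetero-Diels-Alder loss of sulfur dioxide from a sultine to a diene.

Notes to self, starting with the left-hand molecule. It has one ring of six atoms as drawn; walking round it gives C3, C2, C5, O8, S4, C7 and back to C3. The one double bond inside that ring is C3-C2. S4 is bonded to O8 and C7 in the ring and also to an oxygen outside the ring, drawn doubly bonded, and S4 is drawn with a defined configuration. C5 and C7 are both methylene carbons: C5 sits between C2 and O8, and C7 sits between C3 and S4. C2 carries one hydrogen. C3 carries the one substituent on the ring carbons, a dimethoxymethyl group, whose central carbon has one hydrogen and two methoxy groups. That group therefore sits directly on a reacting atom, with C7 and C2 as its neighbours in the ring.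

Now the right-hand side, which has two molecules. Sulfur dioxide contains S4, O8 and the oxygen from outside the ring. The diene is an open chain of four carbons, C7, C3, C2, C5, with a methylene group at each end and the dimethoxymethyl group still on C3.

Getting from left to right: C7-S4 breaks, and C5-O8 breaks. Those are the two bonds that go, and the ring is gone with them. No bond forms between atoms that were apart on the left, so everything else is a change of order along bonds already drawn. C3-C2 drops to a single bond. C7-C3 rises to a double bond. C2-C5 rises to a double bond. O8-S4 rises to a double bond. So the carbon chain goes from one double bond in the middle to two, one at each end, and sulfur ends up with two doubly bonded oxygens. Sulfur dioxide has no stereocentre. The carbon-oxygen bonds of the dimethoxymethyl group are drawn alike on both sides. At the saddle point the reacting atoms form a ring of six atoms, and the shape is exo.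

Counted from the minimum at the reactant end of the path, the energies are electronic, at B3LYP-D3(BJ)/def2-SVP in the gas phase; how far a bond has come is measured by the share made of its change in Wiberg bond order from end to end of the path. 19.0 kcal/mol is the barrier, +8.7 kcal/mol the reaction energy. The saddle point has C7-S4 at 2.29 Å (bond order 0.42) and C5-O8 at 2.02 Å (bond order 0.37). At the saddle point the two breaking bonds have come 56% of their way on the mean; its class, 276 steps computed alike, has a median of 55%, with eight of ten from 53% to 57%: this step lies at the upper edge of that span, within a point of its end. Of these steps the half with a reaction energy of +7.3 kcal/mol or under has its saddle points at a median of 54%, the other half at 56%: in this class the bonds have come less far at the saddle points of the less uphill steps; this step is of the more uphill half. The 167 classes computed alike, cut in three by their median reaction energies: in the most downhill third (-107.9 kcal/mol to -35.0 kcal/mol) the classes' saddle points lie at a median of 26%, in the middle third at 39%, in the third at the uphill end (-7.8 kcal/mol to +38.4 kcal/mol) at 51%; this step's class, at +7.3 kcal/mol, is of the last third; for related steps textbooks know this direction, the more downhill the earlier the saddle point, as the Hammond postulate. Eight of ten or more of the steps of this step's class keep within 2 points of its median; allow for as much on a next step of the class; less far the less uphill that next step is.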